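`O=c1o[cH:9][cH:3][cH:2][cH:7]1.Cc1ccc([CH:6]=[CH2:5])cc1>>Cc1ccc([C@H:6]2[C@@H:7]3C(=O)O[C@@H:9]([CH:3]=[CH:2]3)[CH2:5]2)cc1`

`O=c1o[cH:9][cH:3][cH:2][cH:7]1.F[CH:6]=[CH2:5]>>O=C1O[C@@H:9]2[CH:3]=[CH:2][C@H:7]1[C@@H:6](F)[CH2:5]2`

The two reactions drawn here belong to one class: read from left to right, each is a Diels-Alder reaction of a 2-pyrone with an alkene.

The one change between the two: the group on C6 of the alkene. The 4-methylphenyl member has a benzene ring there, attached through one ring carbon, with a methyl group on the ring carbon opposite. The fluoro member has a single fluorine atom there. Either way the group sits directly on a reacting atom, and C6 gains a carbon-carbon bond in the reaction. Everything else is shared by both members. The diene is the pyrone, a six-membered ring of five carbons and one oxygen, with a carbonyl group on the ring. C7 is the ring carbon attached to the carbonyl carbon, and C9 is the ring carbon attached to the ring oxygen. As drawn, its ring double bonds are C7-C2 and C3-C9. The alkene double bond is C6-C5, with C5 a methylene end. Two bonds form: C7-C6 and C9-C5. No bond breaks outright. C7-C2, C3-C9 and C6-C5 each drop to a single bond, and C2-C3 rises to a double bond. Each product is a bicyclic lactone with C7 and C9 as bridgeheads, joined by three two-atom bridges: C2 and C3, C6 and C5, and the carbonyl carbon with the ring oxygen. A six-membered all-carbon ring runs through C7, C2, C3, C9, C5 and C6. In the product the changed group stands on C6, next to bridgehead C7, and C6 also carries one hydrogen.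

One set of geometries, from the gas phase, serves both media; no lower barrier is named where the two lie within 1.0 kcal/mol; the numbers compared are electronic energies at B3LYP-D3(BJ)/def2-SVP; both members' barriers are counted from the separated molecules.

In the gas phase one finds a barrier of 13.3 kcal/mol for the 4-methylphenyl member and of 17.5 kcal/mol for the fluoro member: the 4-methylphenyl member has the lower barrier, by 4.2 kcal/mol.

The 4-methylphenyl member's barrier stands at 13.3 kcal/mol and the fluoro member's at 17.6 kcal/mol in a conductor-like polarizable continuum model of toluene: the two lie 4.3 kcal/mol apart, and the 4-methylphenyl member has the lower barrier.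

With the change of medium the 4-methylphenyl member's barrier moves by 0.0 kcal/mol and the fluoro member's by +0.1 kcal/mol; the gap between the two, counted as the fluoro member's barrier less the 4-methylphenyl member's, changes from +4.2 kcal/mol to +4.3 kcal/mol, by 0.1 kcal/mol.

With 183 pairs of 132 reactions of this class counted, 0.3 kcal/mol is the median size of a barrier's move and 0.3 kcal/mol that of a gap's; eight of ten gaps move by 0.6 kcal/mol or less; counted over the 132 pairs whose gap is called in the gas phase: the same order in the conductor-like model of toluene in 124, the other order in none, too close to call in 8; the count takes in this pair too.

As for a further pair of this class, the estimate of the gap in the conductor-like model of toluene is the gap in the gas phase, to within 0.6 kcal/mol in eight cases of ten; a barrier's own median move, 0.3 kcal/mol, does not exceed a gap's 0.3 kcal/mol; none of these numbers says how accurate the continuum model is.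

The gap of this pair moves by 0.1 kcal/mol, which lies within the 0.6 kcal/mol that covers eight cases of ten; the pair's order holds: the 4-methylphenyl member has the lower barrier in the gas phase and in the conductor-like model of toluene.

How often such an estimate holds was counted on some computed cases of the class; for further cases it may hold less often.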